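Here is the step as drawn: `C1CC1[N+:9](=[CH2:8])[O-:1].C[C:6]#[C:3]C1CCC1>>C[C:6]1=[C:3](C2CCC2)[O:1][N:9](C2CC2)[CH2:8]1`. The forecaster thought that nothing would break in it, so the step should run strongly downhill.

As drawn, from left to right, this step is a 1,3-dipolar cycloaddition of a nitrone to an alkyne. Partner A is `[CH2:8]=[N+:9]([O-:1])C1CC1`, which bears O1, C8 and N9, and partner B is `C[C:6]#[C:3]C1CCC1`, which bears C3 and C6.

What can be read off the drawing, with no calculation at all? The labels fix the connections. C8 carries two hydrogens and no other substituent, N9 carries the cyclopropyl group, C6 carries the methyl group and C3 carries the cyclobutyl group. In partner A, N9 bears the positive formal charge and O1 the negative one. Two bonds must form, C8-C6 and O1-C3, and they close a ring of five atoms: O1, N9, C8, C6 and C3. C6-C3 drops to a double bond, and C8-N9 drops to a single bond.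

Everything past that point has to be estimated, and each estimate needs its grounds. How close should the two ends of the dipole come at the saddle point? The forecaster expected C8-C6 to be the shorter of the two forming bonds. It mistook the nitrone carbon for the more nucleophilic terminus, which in a nitrone is the oxygen, and reasoned that the alkyl groups would leave the two alkyne carbons close in electron richness. The forecaster assumed that the unsubstituted C8 would reach C6 freely.

What should the climb cost? The forecaster argued that an alkyne with no activating groups would resist the addition, and that its two alkyl substituents would add to the cost. It judged that the unsubstituted C8 would keep the distortion penalty in check. And where should the saddle point sit along the path? The forecaster concluded from the strongly downhill step that it should come early, with both new bonds still long.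

Now to the calculation. Does one saddle point connect the two sides? The optimised structure has a single imaginary frequency of 397i cm-1, and along the path the bonds change in one stage.

How high does that saddle point stand? Any answer needs its terms: unless the sentence names something else, read every energy as electronic energy at ωB97M-V/def2-TZVP on geometries from B3LYP-D3(BJ)/def2-SVP in the gas phase and every barrier as measured from the separated molecules. The calculation gives a barrier of 15.4 kcal/mol at ωB97M-V/def2-TZVP//B3LYP-D3(BJ)/def2-SVP in the gas phase, in electronic energy, above the separated molecules. The blind forecast of 15.5 kcal/mol for the barrier in electronic energy above the separated molecules at ωB97M-V/def2-TZVP//B3LYP-D3(BJ)/def2-SVP in the gas phase proved 0.1 kcal/mol too high, which counts as a hit. And what of the product side? Here the computed value is a reaction energy of -50.7 kcal/mol at ωB97M-V/def2-TZVP//B3LYP-D3(BJ)/def2-SVP in the gas phase, in electronic energy, between the separate, relaxed molecules of the two sides.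

Next comes the geometry of the saddle point, one forming bond at a time. At the carbon end the optimised structure has a C8-C6 distance of 2.12 Å at the transition state. The forecast of 2.22 Å for C8-C6 proved 0.10 Å too long, which counts as a hit. What of the oxygen end? There the structure shows an O1-C3 distance of 2.19 Å. The forecast of 2.32 Å for O1-C3 proved 0.13 Å too long, which counts as a hit. What distance remains to be closed from that point? The product has a C8-C6 distance of 1.51 Å at the product end of the path and an O1-C3 distance of 1.38 Å.

Distance is one measure of a bond; a second comes in here: bond orders are Wiberg bond orders in the IAO basis and charges are IAO charges, at B3LYP-D3(BJ)/def2-SVP. Among the bonds already drawn in the two partners, the calculation has a C8-N9 bond order of 1.37 at the transition state, a C6-C3 bond order of 2.39 and an N9-O1 bond order of 1.22. The forming bonds have a C8-C6 bond order of 0.38 and an O1-C3 bond order of 0.28. C8-C6 has made 38% of its change in bond order, and O1-C3 has made 27% of its change in bond order. The pair has a synchronicity of 0.84 at the transition state.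

Which motion carries the system across the saddle point? Of the stretching of the two forming bonds in the imaginary mode, C8-C6 makes up 72%. Has charge passed between the two molecules? The computed structure has a net charge of -0.01 e on partner A at the transition state and a net charge of 0.01 e on partner B at the transition state.

Where on the path does all this leave the saddle point? On average the two forming bonds stand at 33% of their change in bond order at the transition state. The blind forecast that the transition state would be early holds: the saddle point is early.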